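Note to self: start with what sits on or next to each reacting atom, as drawn: `C[c:2]1[cH:7][cH:3]c(=O)o[cH:8]1.c1ccc([C:4]#[CH:9])nc1>>C[C:2]1=[CH:7][C@H:3]2C(=O)O[C@@H:8]1[CH:9]=[C:4]2c1ccccn1`. As drawn, from left to right, this step is a Diels-Alder reaction of a 2-pyrone with an alkyne.

The pyrone `C[c:2]1[cH:7][cH:3]c(=O)o[cH:8]1` is a six-membered ring of five carbons and one oxygen, and the carbonyl carbon is bonded to that ring oxygen. C3 carries one hydrogen and stands directly next to the carbonyl carbon. C8 also carries one hydrogen, with the ring oxygen on one side and C2 on the other. C2 carries the methyl group. C7 carries one hydrogen and links C2 to C3. The alkyne `[CH:9]#[C:4]c1ccccn1` is terminal: C9 carries a hydrogen, while C4 carries a pyridine ring, attached through the ring carbon next to the ring nitrogen.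

Now the bonds. Two bonds form: C3-C4 joins the carbon beside the carbonyl group to the alkyne carbon with the pyridine ring, and C8-C9 joins the carbon beside the ring oxygen to the terminal alkyne carbon. In the pyrone, C3-C7 drops to a single bond, C2-C8 drops to a single bond, and C7-C2 rises to a double bond. In the alkyne, the triple bond C4-C9 drops to a double bond. The ester link between the carbonyl carbon and the ring oxygen stays intact.

The product `C[C:2]1=[CH:7][C@H:3]2C(=O)O[C@@H:8]1[CH:9]=[C:4]2c1ccccn1` has a new six-membered carbon ring, running through C3, C4, C9, C8, C2 and C7, and the ester group bridges C3 and C8. C3 now bears a hydrogen, the carbonyl carbon, C7 and C4. C8 now bears a hydrogen, the ring oxygen, C2 and C9. Both are drawn as stereocentres.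

Both barriers count from the separated molecules, at B3LYP-D3(BJ)/def2-SVP, with geometries and harmonic frequencies of that level, as ideal gases at 298.15 K and 1 atm each; in this class two molecules meet at the saddle point. From electronic to Gibbs free energy a barrier adds three changes: zero-point energy, thermal enthalpy, and entropy times minus the temperature. The barrier goes from 15.3 kcal/mol in electronic energy to 27.9 kcal/mol in free energy: by +12.6 kcal/mol. The entropy term alone comes to +12.4 kcal/mol: at the saddle point two molecules move as one unit, and free motion has turned into vibration. Over 157 counted reactions of the class: a median of +13.5 kcal/mol, +12.4 kcal/mol to +14.8 kcal/mol for four in five; here it lies inside that range. What to try on a further reaction of the class: add 13.5 kcal/mol, allow a margin of 1.3 kcal/mol; at least four cases in five stayed inside that. 15.3 kcal/mol plus 13.5 kcal/mol makes 28.8 kcal/mol; computed: 27.9 kcal/mol; the gap, 0.9 kcal/mol, lies inside the margin.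

How often such an estimate holds was counted on some computed cases of the class; for further cases it may hold less often.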